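Which bonds change in the reaction `C[Si](C)(C)O[C@H:5]1C[CH:3]=[CH:9][CH:4]=[CH:7]1>>C[Si](C)(C)O[C:5]1=[CH:7][CH:4]=[CH:9][CH2:3]C1`, and what barrier does the calculation give for this step?

H5-C3 has to be made and H5-C5 has to be broken. As drawn, from left to right, this step is a [1,5]-sigmatropic hydrogen shift.

The reactant, `C[Si](C)(C)O[C@@H:5]1[CH:7]=[CH:4][CH:9]=[CH:3]C1`, is a six-membered carbon ring that carries a trimethylsilyl ether. C5 is the ring carbon bonded to the ether oxygen, and it also bears H5, the one hydrogen on that carbon. As drawn, C5 is a stereocentre. Its two ring neighbours are C7 and an unlabelled methylene carbon, and that methylene carbon is bonded to C3 as well. The two double bonds of the ring are C9-C3 and C7-C4, and the single bond C4-C9 joins them into a conjugated diene. One end of this diene, C7, is bonded to C5; the other end, C3, bears one hydrogen. Counted through the diene, the chain from C5 to C3 runs over C7, C4 and C9, and it holds five carbons.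

H5-C5 breaks and H5-C3 forms. C5-C7 rises to a double bond, and C7-C4 drops to a single bond. C4-C9 rises to a double bond, and C9-C3 drops to a single bond. The silicon, its three methyl groups and the oxygen lie outside the list of changing bonds, and so does the unlabelled methylene carbon.

The product, `C[Si](C)(C)O[C:5]1=[CH:7][CH:4]=[CH:9][CH2:3]C1`, has C5-C7 and C4-C9 as its new double bonds. Its C5 bears the oxygen and no hydrogen, which leaves the stereocentre gone, and its C3 is a methylene carbon that holds the former H5.

Gas phase, electronic energies, barriers from the reactant at its lowest located minimum; the geometries come from B3LYP-D3(BJ)/def2-SVP. This step's barrier is 37.7 kcal/mol at B3LYP-D3(BJ)/def2-SVP and 39.4 kcal/mol at B3LYP-D3(BJ)/def2-TZVP: it moves by +1.7 kcal/mol. Eight of ten of the 502 steps of its class computed alike show a move between +0.7 kcal/mol and +1.9 kcal/mol, with a median of +1.4 kcal/mol: this step lies inside that span. The barrier at B3LYP-D3(BJ)/def2-SVP with the class's median added came within 0.7 kcal/mol of the barrier at B3LYP-D3(BJ)/def2-TZVP in eight of ten or more of these steps: allow for as much on a next step of the class. Held against this step: the sum, 39.1 kcal/mol, lies 0.3 kcal/mol from the barrier at B3LYP-D3(BJ)/def2-TZVP, 39.4 kcal/mol: inside the allowance.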